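Six atoms make the ring in which the bonds change, and I take them from the reaction as drawn: `Cl[C:6]1=[CH:5]C[CH:7]=[CH:9]1.CCC[CH:2]=[O:1]>>CCC[C@@H:2]1[C@@H:5]2C[C@@H:7]([CH:9]=[C:6]2Cl)[O:1]1`. Going round, the ring runs C5, C6, C9, C7, O1, C2. C5-C2 forms. C7-O1 forms. C5-C6 drops to a single bond. C9-C7 drops to a single bond. C6-C9 rises to a double bond. C2-O1 drops to a single bond. The chlorine stays on C6, and the propyl group stays on C2. The transition state is exo, with propyl as the reference group. The step drawn here, read from left to right, is a hetero-Diels-Alder reaction of a diene with a heterodienophile.

So what do I call the barrier of this one saddle point? How far does the number move with the kind of energy? And with the level, and with the medium?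

I fix my convention now. Unless something else is named, an energy here is an electronic energy at ωB97M-V/def2-TZVP on geometries from B3LYP-D3(BJ)/def2-SVP in the gas phase and a barrier is counted from the separated molecules. On that footing the calculation has a 21.6 kcal/mol barrier at ωB97M-V/def2-TZVP//B3LYP-D3(BJ)/def2-SVP in the gas phase, in electronic energy, above the separated molecules.

Now I go through the kinds of energy, one at a time. The next entry is a 24.1 kcal/mol barrier at ωB97M-V/def2-TZVP//B3LYP-D3(BJ)/def2-SVP in the gas phase, in electronic energy with zero-point energy, above the separated molecules. The enthalpy of activation is the enthalpy difference between the saddle point and the separated molecules, with zero-point and thermal terms included in each. For this step I write down a 23.2 kcal/mol barrier at ωB97M-V/def2-TZVP//B3LYP-D3(BJ)/def2-SVP in the gas phase, in enthalpy, above the separated molecules. The computed value for the next kind is a 37.4 kcal/mol barrier at ωB97M-V/def2-TZVP//B3LYP-D3(BJ)/def2-SVP in the gas phase, in free energy (harmonic, 1 atm), above the separated molecules. Changing how the low modes count brings a 37.9 kcal/mol barrier at ωB97M-V/def2-TZVP//B3LYP-D3(BJ)/def2-SVP in the gas phase, in free energy (low modes after Grimme, 1 atm), above the separated molecules. The standard state is the remaining switch, and the harmonic treatment gives a 35.5 kcal/mol barrier at ωB97M-V/def2-TZVP//B3LYP-D3(BJ)/def2-SVP in the gas phase, in free energy (harmonic, 1 M), above the separated molecules. With the low modes treated as before, I get a 36.0 kcal/mol barrier at ωB97M-V/def2-TZVP//B3LYP-D3(BJ)/def2-SVP in the gas phase, in free energy (low modes after Grimme, 1 M), above the separated molecules.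

Now I hold the structures still and change the method. Keeping the structures of the saddle point and of the minima on both sides as B3LYP-D3(BJ)/def2-SVP gave them, the barrier in electronic energy above the separated molecules in the gas phase is 17.5 kcal/mol at B3LYP-D3(BJ)/def2-SVP, 17.6 kcal/mol at PBE0-D3(BJ)/def2-TZVP, 23.9 kcal/mol at ωB97X-D/def2-TZVP and 21.6 kcal/mol at ωB97M-V/def2-TZVP. I take two of those values singly. Set against B3LYP-D3(BJ)/def2-SVP, PBE0-D3(BJ)/def2-TZVP//B3LYP-D3(BJ)/def2-SVP moves the barrier, counted from the separated molecules, by 0.1 kcal/mol: the two values count as about the same; both barriers are in electronic energy in the gas phase. The second one is plain too: set against B3LYP-D3(BJ)/def2-SVP, ωB97X-D/def2-TZVP//B3LYP-D3(BJ)/def2-SVP raises the barrier, counted from the separated molecules, by 6.4 kcal/mol; both barriers are in electronic energy in the gas phase.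

The medium is my remaining question. Two continuum models and two solvents make four cases. I start with this one: at B3LYP-D3(BJ)/def2-SVP, in electronic energy, a conductor-like polarizable continuum model of acetonitrile in place of the gas phase raises the barrier, counted from the separated molecules, by 1.2 kcal/mol. I change the model: at B3LYP-D3(BJ)/def2-SVP, in electronic energy, the SMD (solvation model based on density) continuum model of acetonitrile in place of the gas phase raises the barrier, counted from the separated molecules, by 1.8 kcal/mol. I change the solvent: at B3LYP-D3(BJ)/def2-SVP, in electronic energy, a conductor-like polarizable continuum model of toluene in place of the gas phase moves the barrier, counted from the separated molecules, by 0.7 kcal/mol: the two values count as about the same. I change the model again: at B3LYP-D3(BJ)/def2-SVP, in electronic energy, the SMD (solvation model based on density) continuum model of toluene in place of the gas phase raises the barrier, counted from the separated molecules, by 1.6 kcal/mol.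

The step leads to `CCC[C@H]1O[C@@H]2C=C(Cl)[C@H]1C2`. The path shows a -2.3 kcal/mol reaction energy at B3LYP-D3(BJ)/def2-SVP in the gas phase, in electronic energy, between the minima at the two ends of the path. It also shows a -5.9 kcal/mol reaction energy at ωB97M-V/def2-TZVP//B3LYP-D3(BJ)/def2-SVP in the gas phase, in electronic energy, between the minima at the two ends of the path.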